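The forecaster saw the two drawn structures, the list of bonds that change, and the method and medium of the calculation. It saw no energy, no length and no bond order. The reactant is `[H]/N=C(\C)C(C)C(N)O` and the product is `CC(N)C(C)C(N)=O`. With the reacting atoms labelled, the step is written as `[H]/[N:8]=[C:2](\C)C(C)[CH:9](N)[OH:1]>>CC([CH:2](C)[NH2:8])[C:9](N)=[O:1]`.

The drawn structures fix what must happen. C9 carries an amino group, the hydroxyl oxygen O1 and the hydrogen H9. C2 is the imine carbon, doubly bonded to N8. One carbon bearing a methyl group links C2 to C9. The hydroxyl hydrogen H1 leaves O1, so that O1-H1 breaks. The same hydrogen ends on the imine nitrogen, where N8-H1 forms. The hydrogen H9 leaves its carbon, so that C9-H9 breaks. It arrives at the imine carbon, where C2-H9 forms. In the drawing C9-O1 rises to a double bond, and C2-N8 drops to a single bond. At the transition state the reacting atoms form a ring of six atoms.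

On the barrier the forecaster reasoned from two opposing effects. It expected the conversion of the reactant into an amide and a saturated amine to release energy, and it thought that this would bring the barrier down. Against this the forecaster argued that moving two hydrogens in a single step through a rigid cyclic arrangement would be costly. It also judged the shift of H9 between two carbons to be hydride-like and expected such a shift to be expensive. The forecaster thought that the amino group and the methyl groups would give little electronic help. On the lengths the forecaster reasoned that H1 travels between two electronegative atoms and should have moved only a short way at the saddle point. The forecaster assumed that the bond from C9 to H9 would be the harder one to break, and it expected that bond to be considerably elongated. The forecaster pictured the carbon-to-carbon shift as the motion that would define the saddle point. As to its position along the path, the forecaster concluded that the transition state should be central.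

The calculation can now be followed item by item, beginning with the geometry. In the optimised reactant the bond to the migrating carbon-bound hydrogen appears as C9-H9 measuring 1.11 Å at the reactant end of the path. The saddle point has C9-H9 measuring 1.45 Å at the transition state. The forecast of 1.38 Å for C9-H9 came out 0.07 Å too short, which counts as a hit. The hydroxyl bond is next, and the starting structure has O1-H1 measuring 0.98 Å at the reactant end of the path. The same bond is found as O1-H1 measuring 1.54 Å at the transition state. For this length, the forecast of 1.12 Å for O1-H1 came out 0.42 Å too short. The two new bonds complete the ring, with C2-H9 measuring 1.84 Å and N8-H1 measuring 1.09 Å.

How far each bond has come is a question for bond orders, and here charges are IAO charges and bond orders are Wiberg bond orders in the IAO basis, at B3LYP-D3(BJ)/def2-SVP. For the hydrogen on oxygen, O1-H1 has made 78% of its change in bond order at the transition state, and at its destination N8-H1 has made 76% of its change in bond order. For the hydrogen on carbon, C9-H9 has made 43% of its change in bond order, and C2-H9 has made 25% of its change in bond order. As for the sequence, along the path O1-H1 and N8-H1 change together, and along the path C9-H9 lags behind O1-H1. Over the whole set, on average the four forming and breaking bonds stand at 56% of their change in bond order at the transition state. Concerning the place of the saddle point on the path, the blind forecast that the transition state would be central holds: this is a central transition state.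

The energies remain, and energies are given in electronic energy at ωB97M-V/def2-TZVP//B3LYP-D3(BJ)/def2-SVP in the gas phase, unless something else is named, and a barrier is counted from the minimum at the reactant end of the path. Between the two minima the computation yields a -16.9 kcal/mol reaction energy in electronic energy between the minima at the two ends of the path at ωB97M-V/def2-TZVP//B3LYP-D3(BJ)/def2-SVP in the gas phase. The climb to the saddle point is a barrier in electronic energy above the minimum at the reactant end of the path at ωB97M-V/def2-TZVP//B3LYP-D3(BJ)/def2-SVP in the gas phase that comes to 52.5 kcal/mol. The blind forecast of 44.0 kcal/mol for the barrier in electronic energy above the minimum at the reactant end of the path at ωB97M-V/def2-TZVP//B3LYP-D3(BJ)/def2-SVP in the gas phase came out 8.5 kcal/mol too low.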